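Start from the drawing, `CCS/[CH:6]=[CH:3]/[CH:8]=[CH2:2].CC(=O)OC[CH:4]=[O:1]>>CCS[C@H:6]1[CH:3]=[CH:8][CH2:2][O:1][C@@H:4]1COC(C)=O`: the ethylthio group sits on C6, at one end of the chain C6, C3, C8, C2, and the acetoxymethyl group sits on C4, the carbonyl carbon of the aldehyde, whose oxygen is O1. Two bonds form, C6-C4 and C2-O1, and a ring of six atoms closes. C3-C8 rises to a double bond, while C6-C3, C8-C2 and C4-O1 each drop to a single bond. The saddle point in these notes is the exo one. The step drawn here, read from left to right, is a hetero-Diels-Alder reaction of a diene with a heterodienophile.

The forecaster reasoned that the ethylthio group would raise the diene's occupied frontier orbital and lower the barrier. It reasoned that the aldehyde would remain a reluctant partner with no Lewis acid present. The forecaster concluded that this reluctant carbonyl would decide the height of the barrier. For the reaction energy, the forecaster reasoned that two pi bonds would be traded for two sigma bonds. It argued that the carbon-oxygen pi bond given up would itself be strong. It expected less energy released than with an all-carbon partner.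

Convention for these notes: what follows is electronic energy at ωB97M-V/def2-TZVP on geometries from B3LYP-D3(BJ)/def2-SVP in the gas phase, with each barrier counted from the separated molecules, wherever nothing else is named. How high is the saddle point, then? The calculation gives a barrier of 28.1 kcal/mol at ωB97M-V/def2-TZVP//B3LYP-D3(BJ)/def2-SVP in the gas phase, in electronic energy, above the separated molecules. The blind forecast of 27.0 kcal/mol for the barrier in electronic energy above the separated molecules at ωB97M-V/def2-TZVP//B3LYP-D3(BJ)/def2-SVP in the gas phase came out 1.1 kcal/mol too low, which counts as a hit.

What happens if the count starts at the complex that the two partners form? The climb from there is a barrier of 29.7 kcal/mol at ωB97M-V/def2-TZVP//B3LYP-D3(BJ)/def2-SVP in the gas phase, in electronic energy, above the complex of the two partners. Now the same two zeros at the level of the geometries. Counted from the complex of the two partners the barrier in electronic energy at B3LYP-D3(BJ)/def2-SVP in the gas phase is 5.3 kcal/mol higher than counted from the separated molecules. The depth of the complex is no sharp number here: in a double-zeta basis close partners borrow each other's basis functions, and that lowers both the complex and the transition state by a few kcal/mol against the separated molecules.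

Next, back to the separated molecules as zero, with the structures kept and the level changed. Keeping the structures of the saddle point and of the minima on both sides as B3LYP-D3(BJ)/def2-SVP gave them, the barrier in electronic energy above the separated molecules in the gas phase is 20.9 kcal/mol at B3LYP-D3(BJ)/def2-SVP, 19.8 kcal/mol at PBE0-D3(BJ)/def2-SVP, 27.7 kcal/mol at ωB97X-D/6-311+G(d,p) and 28.1 kcal/mol at ωB97M-V/def2-TZVP. Each shift is worth writing down on its own. In electronic energy in the gas phase, the change from B3LYP-D3(BJ)/def2-SVP to PBE0-D3(BJ)/def2-SVP//B3LYP-D3(BJ)/def2-SVP lowers the barrier, counted from the separated molecules, by 1.1 kcal/mol. Next, in electronic energy in the gas phase, the change from B3LYP-D3(BJ)/def2-SVP to ωB97X-D/6-311+G(d,p)//B3LYP-D3(BJ)/def2-SVP raises the barrier, counted from the separated molecules, by 6.8 kcal/mol.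

Continuum solvent comes at the end of the list. The barrier, counted from the separated molecules, rises by 1.3 kcal/mol on the way from the gas phase into a conductor-like polarizable continuum model of toluene, at B3LYP-D3(BJ)/def2-SVP, in electronic energy, and the barrier, counted from the separated molecules, rises by 2.0 kcal/mol on the way from the gas phase into the SMD (solvation model based on density) continuum model of toluene, at B3LYP-D3(BJ)/def2-SVP, in electronic energy. For the second solvent, the barrier, counted from the separated molecules, rises by 2.5 kcal/mol on the way from the gas phase into a conductor-like polarizable continuum model of acetonitrile, at B3LYP-D3(BJ)/def2-SVP, in electronic energy, and the barrier, counted from the separated molecules, rises by 2.8 kcal/mol on the way from the gas phase into the SMD (solvation model based on density) continuum model of acetonitrile, at B3LYP-D3(BJ)/def2-SVP, in electronic energy.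

Where does the step lead? The step ends on a reaction energy of -24.9 kcal/mol at ωB97M-V/def2-TZVP//B3LYP-D3(BJ)/def2-SVP in the gas phase, in electronic energy, between the minima at the two ends of the path. The same path has a reaction energy of -20.5 kcal/mol at B3LYP-D3(BJ)/def2-SVP in the gas phase, in electronic energy, between the minima at the two ends of the path. The two sides show a reaction energy of -26.0 kcal/mol at ωB97M-V/def2-TZVP//B3LYP-D3(BJ)/def2-SVP in the gas phase, in electronic energy, between the separate, relaxed molecules of the two sides. The blind forecast of -22.0 kcal/mol for the reaction energy in electronic energy between the separate, relaxed molecules of the two sides at ωB97M-V/def2-TZVP//B3LYP-D3(BJ)/def2-SVP in the gas phase came out 4.0 kcal/mol too high.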